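What bonds change in this reaction, and what margin should I keep on the barrier of a further step of its class?

Let us take it slowly, beginning with the groups at the reacting atoms in `COC(=O)[C:4]#[N+:3][S-:1].C[C:9](C)=[CH:6]C=O>>COC(=O)[C:4]1=[N:3][S:1][C:9](C)(C)[C@@H:6]1C=O`: the ester group sits on C4, the aldehyde group and one hydrogen sit on C6, and two methyl groups sit on C9. As drawn, from left to right, this step is a 1,3-dipolar cycloaddition of a nitrile sulfide to an alkene.

The nitrile sulfide `COC(=O)[C:4]#[N+:3][S-:1]` is a chain of C4, N3 and S1, with a formal positive charge on N3 and a formal negative charge on S1. The alkene `C[C:9](C)=[CH:6]C=O` has its double bond between C6 and C9. Two bonds form: C4-C6 and S1-C9. C6-C9 drops to a single bond, and C4-N3, triple on the left, is drawn double on the right. The product `COC(=O)[C:4]1=[N:3][S:1][C:9](C)(C)[C@@H:6]1C=O` is a five-membered ring of one sulfur, one nitrogen and three carbons. N3 and S1 carry no formal charge in that ring. C6 is drawn there as a stereocentre with one configuration.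

Every structure stays as optimised in the gas phase; a solvent model changes the energy alone; each barrier stands above the separated molecules; one level serves throughout, B3LYP-D3(BJ)/def2-SVP, and the energies are electronic. In the gas phase this step's barrier is 3.4 kcal/mol; in a conductor-like polarizable continuum model of toluene it is 4.0 kcal/mol: a change of +0.6 kcal/mol. Looking at all 570 counted steps of this class, a median shift of +1.4 kcal/mol is found, and a span of +0.9 kcal/mol to +2.3 kcal/mol for eight of ten; this step, itself counted, lies below that span. For a further step that belongs to this class, the barrier in the gas phase plus 1.4 kcal/mol serves as the estimate of the one in the conductor-like model of toluene, plus or minus 0.9 kcal/mol, the span's greatest distance from the median; the margin tells how well the one medium's barrier can stand in for the other's, nothing on the continuum model's accuracy; more than half of the median shift is margin here (0.9 kcal/mol of 1.4 kcal/mol): the direction carries to a further step, the size much less so. This step's barrier by the rule is 3.4 kcal/mol plus 1.4 kcal/mol, which is 4.8 kcal/mol, beside 4.0 kcal/mol computed in the conductor-like model of toluene; the two lie 0.8 kcal/mol apart, inside the margin; had nothing been added, only 0.6 kcal/mol would lie between the two: this step is served better without the rule; the margin goes by the span's longer side, so a step past the end that lies nearer the median may still be inside it.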